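The bonds to be made can be read off `C[C:3]([CH:4]=[CH2:1])=[CH2:2].C/[N:5]=[CH:9]/C1CC1>>C[C:3]1=[CH:4][CH2:1][N:5](C)[C@@H:9](C2CC2)[CH2:2]1`: C2-C9 and C1-N5 form, and a six-membered ring closes. No bond is broken outright. C1 and C2 are the two methylene ends of the diene `[CH2:1]=[CH:4][C:3](=[CH2:2])C`, while N5 and C9 are the two atoms of the carbon-nitrogen double bond of `C/[N:5]=[CH:9]/C1CC1`. C9-N5 drops to a single bond. C2-C3 and C4-C1 each drop to a single bond, and C3-C4 rises to a double bond. C3 carries a methyl group, N5 carries another, and C9 carries the cyclopropyl group.

As drawn, from left to right, this step is a hetero-Diels-Alder reaction of a diene with a heterodienophile.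

The structures of the saddle point and of the minima on both sides were optimised at B3LYP-D3(BJ)/def2-SVP, and every other level named below is a single point on those structures. At the saddle point the reacting atoms form a ring of six atoms, and the shape is exo, with cyclopropyl as the reference group.

Two questions are open. How high does this saddle point stand above the separated molecules at the level of its own geometry? And how far does that number differ when the structures are kept and the level alone is changed?

Energies are given in electronic energy at B3LYP-D3(BJ)/def2-SVP in the gas phase and a barrier is counted from the separated molecules, unless something else is named. The step has a barrier that comes to 20.0 kcal/mol above the separated molecules, in electronic energy at B3LYP-D3(BJ)/def2-SVP in the gas phase. For its two ends the calculation finds a reaction energy that comes to -32.7 kcal/mol between the separate, relaxed molecules of the two sides, in electronic energy at B3LYP-D3(BJ)/def2-SVP in the gas phase.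

The next level to take is B3LYP-D3(BJ)/6-31G(d), which has another basis set on the same functional. On the same structures, the step there has a barrier that comes to 20.9 kcal/mol above the separated molecules, in electronic energy at B3LYP-D3(BJ)/6-31G(d)//B3LYP-D3(BJ)/def2-SVP in the gas phase. The two ends are separated by a reaction energy that comes to -31.2 kcal/mol between the separate, relaxed molecules of the two sides, in electronic energy at B3LYP-D3(BJ)/6-31G(d)//B3LYP-D3(BJ)/def2-SVP in the gas phase. From B3LYP-D3(BJ)/def2-SVP to B3LYP-D3(BJ)/6-31G(d)//B3LYP-D3(BJ)/def2-SVP the barrier, counted from the separated molecules, moves by 0.9 kcal/mol: the two values count as about the same; both barriers are in electronic energy in the gas phase.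

One more level remains. The saddle point now stands at a barrier that comes to 30.5 kcal/mol above the separated molecules, in electronic energy at B3LYP/6-31G(d)//B3LYP-D3(BJ)/def2-SVP in the gas phase. Between the two ends lies a reaction energy that comes to -22.5 kcal/mol between the separate, relaxed molecules of the two sides, in electronic energy at B3LYP/6-31G(d)//B3LYP-D3(BJ)/def2-SVP in the gas phase. From B3LYP-D3(BJ)/def2-SVP to B3LYP/6-31G(d)//B3LYP-D3(BJ)/def2-SVP the barrier, counted from the separated molecules, rises by 10.5 kcal/mol; both barriers are in electronic energy in the gas phase.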